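`c1(C(O)=O)c(ccs1)C(Nc1c([c:7]([F:1])[c:2]([c:4](F)c1F)-[c:8]1[cH:5]ccc[c:6]1[O:3]C)F)=O`
`c1cc(CS(=O)(=O)C)cc(c1)Nc1[c:14]([c:10]([cH:15]cn1)-[c:16]1[cH:13]cc(c[c:11]1[O:9]C)F)F`

We begin with a benzene ring carrying a methoxy group, joined through the single bond C8-C2 to a second benzene ring that holds fluorine at every free position but the one opposite the axis, where an amide leads out to a thiophene bearing a carboxylic acid: molecule A, `c1(C(O)=O)c(ccs1)C(Nc1c([c:7]([F:1])[c:2]([c:4](F)c1F)-[c:8]1[cH:5]ccc[c:6]1[O:3]C)F)=O`. Beside it we draw a methoxy- and fluorine-bearing benzene ring joined through C16-C10 to a pyridine ring, whose far side reaches through a nitrogen bridge to a further benzene ring with a methylsulfonylmethyl arm: molecule B, `c1cc(CS(=O)(=O)C)cc(c1)Nc1[c:14]([c:10]([cH:15]cn1)-[c:16]1[cH:13]cc(c[c:11]1[O:9]C)F)F`. The step, each time, is a turn around the bond linking two aromatic rings, through the flat form. We read the moving part of each drawing before anything else. Coordinates and energies rest on a neural network potential, OrbMol v2. Of the four atoms beside the axis of molecule A, C4 bears a fluorine, C7 bears a fluorine, C6 bears a methoxy group and C5 bears a hydrogen. Of the four atoms beside the axis of molecule B, C11 bears a methoxy group, C13 bears a hydrogen, C14 bears a fluorine and C15 bears a hydrogen. Set side by side, the methoxy ring offers the axis the same pair of neighbours in both drawings, and the difference sits across the bond: where molecule A has C7 with its fluorine, molecule B has C15 with its hydrogen. With the neighbours listed, we set the first drawing turning, an arrow on each side of the bond. In the form it leaves the angle between the two ring planes of molecule A is about 60°, at the saddle point 1°, in the form it reaches about 60°. At the saddle point C6 of molecule A faces C7 and C5 faces C4. At the saddle point, where C6 of molecule A meets C7, O3···F1 is down to 2.33 Å. We repeat the motion on the second drawing. The twist about C16-C10 of molecule B moves from about 55° through 0° at the saddle to about 55°. Going through the plane brings C11 of molecule B past C15 and C13 past C14. Where C11 of molecule B passes C15, O9···H15 closes to 2.01 Å in the transition structure. With the geometry on the board, we turn to the energies. Energies are gas-phase electronic energy, measured from the first minimum. We write down a climb of 20.2 kcal/mol to the saddle point for molecule A and a saddle point 6.9 kcal/mol above the start for molecule B. Each barrier comes from one starting conformer only. The end minus the start of molecule A comes to 0.1 kcal/mol, and the two count as level. Each molecule has one computed transition state here, and more may exist. The end minus the start of molecule B is 0.0 kcal/mol, too little to call one the lower. From molecule B to molecule A the barrier goes up by 13.3 kcal/mol. Our eyes now travel out along each drawing, to the thiophene with its acid in molecule A and the sulfonyl arm in molecule B. These molecules differ in more than the groups next to the axis. A last note goes under the column of energies. The potential mimics ωB97M-V with def2-TZVPD.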